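I have one reaction in front of me: `C/[C:4](=[CH:8]/[C:5](c1ccc(Cl)cc1)=[O:2])[O:9][CH:3]=O>>C[C:4](/[CH:8]=[C:5](/c1ccc(Cl)cc1)[O:2][CH:3]=O)=[O:9]`.

O2-C3 has to form. O9-C3 has to break. I read the left side atom by atom. C3 carries a hydrogen and a doubly bonded oxygen of its own, and it is attached to O9. O9 is bonded to C4. C4 bears the methyl group and is double-bonded to C8. C8 is joined to C5, and C5 bears the chlorophenyl ring and is double-bonded to O2. That gives me a chain of five atoms with an oxygen at each end: O9, C4, C8, C5, O2. On the right side C3 is attached to O2. I check the chain there as well. C4-O9 rises to a double bond. C5-C8 rises to a double bond. O2-C5 drops to a single bond. C8-C4 drops to a single bond.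

As drawn, from left to right, this step is a 1,5-shift of an acyl group between the two oxygens of an enol ester of a 1,3-dicarbonyl compound.

Now I fix where the structures come from. The saddle point and the minima on both sides were optimised at B3LYP-D3(BJ)/def2-SVP, in the gas phase. Every other level is a single point on those geometries. Three questions stay open. How high is the barrier to carrying C3 across the chain? How far does that number differ from level to level? What separates the two ends of the path? I settle the convention next. Barriers are counted from the reactant at its lowest located minimum; unless something else is named they are given in electronic energy, in the gas phase, at B3LYP-D3(BJ)/def2-SVP.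

I take the shifts before the barriers, one name at a time, one basis set at a time. I start here: from B3LYP-D3(BJ)/def2-SVP to M06-2X/6-311+G(d,p)//B3LYP-D3(BJ)/def2-SVP the barrier, counted from the reactant at its lowest located minimum, rises by 3.0 kcal/mol; both barriers are in electronic energy in the gas phase. With the other basis set, from B3LYP-D3(BJ)/def2-SVP to M06-2X/6-31G(d)//B3LYP-D3(BJ)/def2-SVP the barrier, counted from the reactant at its lowest located minimum, rises by 3.2 kcal/mol; both barriers are in electronic energy in the gas phase. The next name on my list brings this: from B3LYP-D3(BJ)/def2-SVP to PBE0-D3(BJ)/def2-SVP//B3LYP-D3(BJ)/def2-SVP the barrier, counted from the reactant at its lowest located minimum, moves by 0.9 kcal/mol, which counts as about the same; both barriers are in electronic energy in the gas phase. The last name comes with two basis sets, and I begin with the split-valence one: from B3LYP-D3(BJ)/def2-SVP to ωB97X-D/def2-SVP//B3LYP-D3(BJ)/def2-SVP the barrier, counted from the reactant at its lowest located minimum, rises by 2.1 kcal/mol; both barriers are in electronic energy in the gas phase. Then the triple-zeta one: from B3LYP-D3(BJ)/def2-SVP to ωB97X-D/def2-TZVP//B3LYP-D3(BJ)/def2-SVP the barrier, counted from the reactant at its lowest located minimum, rises by 1.5 kcal/mol; both barriers are in electronic energy in the gas phase.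

With the shifts written down, I turn to the barriers themselves, in the same order, with the geometry's own level at the head. The barrier in electronic energy above the reactant at its lowest located minimum in the gas phase, always with the saddle point and the minima on both sides as optimised at B3LYP-D3(BJ)/def2-SVP, comes to 10.4 kcal/mol at B3LYP-D3(BJ)/def2-SVP, 13.4 kcal/mol at M06-2X/6-311+G(d,p), 13.6 kcal/mol at M06-2X/6-31G(d), 9.5 kcal/mol at PBE0-D3(BJ)/def2-SVP, 12.5 kcal/mol at ωB97X-D/def2-SVP and 11.9 kcal/mol at ωB97X-D/def2-TZVP.

Now the two ends of the path. Each end has C3 on an oxygen of the chain, and I want the energy between them. I begin with a reaction energy between the reactant and the product, each at its lowest located minimum, in electronic energy at B3LYP-D3(BJ)/def2-SVP in the gas phase that comes to 0.5 kcal/mol. Next I write down a reaction energy between the reactant and the product, each at its lowest located minimum, in electronic energy at M06-2X/6-311+G(d,p)//B3LYP-D3(BJ)/def2-SVP in the gas phase that comes to 0.5 kcal/mol. Beside it goes a reaction energy between the reactant and the product, each at its lowest located minimum, in electronic energy at M06-2X/6-31G(d)//B3LYP-D3(BJ)/def2-SVP in the gas phase that comes to 0.6 kcal/mol. Then comes a reaction energy between the reactant and the product, each at its lowest located minimum, in electronic energy at PBE0-D3(BJ)/def2-SVP//B3LYP-D3(BJ)/def2-SVP in the gas phase that comes to 0.7 kcal/mol. After that I have a reaction energy between the reactant and the product, each at its lowest located minimum, in electronic energy at ωB97X-D/def2-SVP//B3LYP-D3(BJ)/def2-SVP in the gas phase that comes to 1.0 kcal/mol. I close the list with a reaction energy between the reactant and the product, each at its lowest located minimum, in electronic energy at ωB97X-D/def2-TZVP//B3LYP-D3(BJ)/def2-SVP in the gas phase that comes to 0.5 kcal/mol.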